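In `FC(F)(F)[C:6](=[O:8])[CH2:2][SiH3:3]>>FC(F)(F)[C:6]([O:8][SiH3:3])=[CH2:2]`, the bond Si3-O8 forms and the bond Si3-C2 breaks. In the reactant, C2 carries the silyl group and is bonded to C6, and C6 holds O8 and the trifluoromethyl group. In the product the silyl group is bound to O8, and C2 has become a methylene end. C2-C6 rises to a double bond, and C6-O8 drops to a single bond.

As drawn, from left to right, this step is a 1,3-shift of a silyl group from carbon to oxygen.

The saddle point and the minima on both sides were optimised at B3LYP-D3(BJ)/def2-SVP, and every other level here is a single point on those geometries. Two questions stay open: how high is the barrier at each level, and how far does the number differ from one level to the next?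

What does the level of the geometry itself give? Here the level is B3LYP-D3(BJ)/def2-SVP in the gas phase, energies are told in electronic energy and a barrier is measured from the reactant at its lowest located minimum, save where something else is named. On that footing the calculation gives a barrier of 35.8 kcal/mol at B3LYP-D3(BJ)/def2-SVP in the gas phase, in electronic energy, above the reactant at its lowest located minimum. For the whole step from reactant to product, the same structures give a reaction energy of -8.2 kcal/mol at B3LYP-D3(BJ)/def2-SVP in the gas phase, in electronic energy, between the reactant and the product, each at its lowest located minimum.

What happens when the dispersion term is set aside? On those geometries the step then has a barrier of 35.3 kcal/mol at B3LYP/def2-SVP//B3LYP-D3(BJ)/def2-SVP in the gas phase, in electronic energy, above the reactant at its lowest located minimum. The step as a whole comes with a reaction energy of -8.8 kcal/mol at B3LYP/def2-SVP//B3LYP-D3(BJ)/def2-SVP in the gas phase, in electronic energy, between the reactant and the product, each at its lowest located minimum. At B3LYP-D3(BJ)/def2-SVP, in electronic energy, the D3(BJ) dispersion term moves the barrier, counted from the reactant at its lowest located minimum, by 0.5 kcal/mol: the two values count as about the same.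

Next comes another functional: what does M06-2X/6-31G(d) give? On the same geometries the step has a barrier of 35.0 kcal/mol at M06-2X/6-31G(d)//B3LYP-D3(BJ)/def2-SVP in the gas phase, in electronic energy, above the reactant at its lowest located minimum. Its counterpart for the whole step is a reaction energy of -9.6 kcal/mol at M06-2X/6-31G(d)//B3LYP-D3(BJ)/def2-SVP in the gas phase, in electronic energy, between the reactant and the product, each at its lowest located minimum. From B3LYP-D3(BJ)/def2-SVP to M06-2X/6-31G(d)//B3LYP-D3(BJ)/def2-SVP the barrier, counted from the reactant at its lowest located minimum, moves by 0.8 kcal/mol: the two values count as about the same; both barriers are in electronic energy in the gas phase.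

What remains is the same functional with another basis set: what does M06-2X/6-311+G(d,p) give? Once more on the same geometries, the step has a barrier of 36.5 kcal/mol at M06-2X/6-311+G(d,p)//B3LYP-D3(BJ)/def2-SVP in the gas phase, in electronic energy, above the reactant at its lowest located minimum. From reactant to product it gives a reaction energy of -10.1 kcal/mol at M06-2X/6-311+G(d,p)//B3LYP-D3(BJ)/def2-SVP in the gas phase, in electronic energy, between the reactant and the product, each at its lowest located minimum. From B3LYP-D3(BJ)/def2-SVP to M06-2X/6-311+G(d,p)//B3LYP-D3(BJ)/def2-SVP the barrier, counted from the reactant at its lowest located minimum, moves by 0.7 kcal/mol: the two values count as about the same; both barriers are in electronic energy in the gas phase.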